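On seeing `C=[C:5]=[N:6][CH:9]1[O:1][CH2:2]1>>C=[CH:5]/[N:6]=[CH:9]\[CH:2]=[O:1]`, the forecaster thought of a cyclic hydrogen shift tied to the opening of the three-membered ring. The drawing is simple enough to read by hand. O1, C2 and C9 make up the three-membered ring, and H2 sits on C2. C9 carries N6, and N6 is doubly bonded to C5, the middle carbon of a cumulated chain with a methylene end. Across the step C5-H2 forms, C2-H2 breaks and C9-O1 breaks. C2-O1 rises to a double bond, C9-N6 rises to a double bond and C5-N6 drops to a single bond. On the product side the ring is gone: O1 is a carbonyl oxygen on C2, C9 is an imine carbon, and C5 carries the former H2 in a vinyl group. The six reacting atoms C5, N6, C9, O1, C2 and H2 form a ring at the transition state.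

The forecaster reasoned that the middle carbon of the cumulated chain would be a good place for the hydrogen to land. It thought the carbon-oxygen bond of the ring would be the natural part to leave. Both features should ease the shift. A three-membered ring attached to a linear chain should be awkward for a tight cyclic arrangement, and the hydrogen would have a fair distance to travel. The forecaster concluded that the barrier would stand below that of an unassisted thermal hydrogen shift. The forecaster judged that C9-O1 would have to be stretched substantially, while C5-H2 would be only partly formed. It pictured the hydrogen between C2 and C5 on its way across. The forecaster guessed a distance for each of those two bonds. It concluded that the transition state should be central.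

Now to the calculated structure. The level is ωB97M-V/def2-TZVP//B3LYP-D3(BJ)/def2-SVP in the gas phase and the energies are given in electronic energy, unless something else is named; a barrier is counted from the minimum at the reactant end of the path. The saddle point on this path has a single imaginary frequency of 825i cm-1. How high is the climb to it? The climb comes out as a barrier of 56.0 kcal/mol in electronic energy above the minimum at the reactant end of the path at ωB97M-V/def2-TZVP//B3LYP-D3(BJ)/def2-SVP in the gas phase. The blind forecast of 28.0 kcal/mol for the barrier in electronic energy above the minimum at the reactant end of the path at ωB97M-V/def2-TZVP//B3LYP-D3(BJ)/def2-SVP in the gas phase was 28.0 kcal/mol too low. The energy account of the step closes with a -18.9 kcal/mol reaction energy in electronic energy between the minima at the two ends of the path at ωB97M-V/def2-TZVP//B3LYP-D3(BJ)/def2-SVP in the gas phase.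

Next, the geometry, starting where the hydrogen is to land. There the optimised structure has a C5-H2 distance of 1.80 Å at the transition state. The forecast of 1.45 Å for C5-H2 was 0.35 Å too short. That contact ends as a C5-H2 distance of 1.09 Å at the product end of the path. The bond that the hydrogen leaves runs from a C2-H2 distance of 1.10 Å at the reactant end of the path to a C2-H2 distance of 1.23 Å at the transition state. C5-H2 at the transition state, 1.80 Å, is longer than C2-H2, 1.23 Å. The ring bond is next. It opens from a C9-O1 distance of 1.41 Å at the reactant end of the path to a C9-O1 distance of 2.16 Å at the transition state. The forecast of 1.90 Å for C9-O1 was 0.26 Å too short.

A ruler is one way to follow a bond, and the electrons are another. The bond orders are of Wiberg's kind, in the IAO basis and the charges are IAO charges, at B3LYP-D3(BJ)/def2-SVP. Among the three bonds that form or break, the saddle point shows C5-H2 with a bond order of 0.19 at the transition state, C2-H2 with a bond order of 0.70 and C9-O1 with a bond order of 0.25. The bond order of C2-H2 at the transition state, 0.70, is larger than that of C9-O1, 0.25. The remaining bonds of the ring stand at C2-O1 with a bond order of 1.33 at the transition state, C9-N6 with a bond order of 1.59 and C5-N6 with a bond order of 1.57. The charges on the moving atoms can be set side by side. The migrating hydrogen carries 0.14 e on H2 at the reactant end of the path and then 0.05 e on H2 at the transition state. The ring oxygen carries -0.40 e on O1 at the reactant end of the path and then -0.48 e on O1 at the transition state.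

How far has each bond come? C5-H2 has covered 21% of the way to its product bond order, while C2-H2 has covered 26% of the way to its product bond order. For the ring bond, C9-O1 has covered 78% of the way to its product bond order. C9-O1 is further along than C5-H2 at the transition state, and at the transition state, C9-O1 is further along than C2-H2. Following the whole route gives the sequence: along the path C9-O1 changes before C5-H2, and along the path C2-H2 and C5-H2 change together. The path runs in one stage. The motion over the saddle point is a separate matter. In it, C5-H2 makes up 77% of the stretching of the three forming and breaking bonds in the imaginary mode, C2-H2 makes up 21% of the stretching of the three forming and breaking bonds in the imaginary mode and C9-O1 makes up 2% of the stretching of the three forming and breaking bonds in the imaginary mode.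

The look of the transition state remains. For the step as a whole, the three forming and breaking bonds have made 41% of their change in bond order on average at the transition state, and the structure has a synchronicity of 0.56 at the transition state. The blind forecast that the transition state would be central holds: this is a central transition state.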